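Read as drawn, the heterocumulene `NC(O)[N:1]=[C:2]=O` carries its reacting atoms side by side: N1 is doubly bonded to C2, and C2 is doubly bonded to an oxygen atom. On the other side of N1 sits a saturated carbon that bears an amino group and a hydroxyl group. The partner is ethylene, `[CH2:3]=[CH2:5]`, whose two carbons carry hydrogen alone.

Two channels lie open to this pair. In channel 1, `NC(O)[N:1]=[C:2]=O.C=[CH2:5]>>C=[CH:5][C:2](=O)[NH:1]C(N)O`, the bond C2-C5 forms, N1-H5 forms and C5-H5 breaks. The carbon-carbon double bond of ethylene stays as drawn, and the product `C=CC(=O)NC(N)O` is an open-chain amide with a vinyl group on the carbonyl carbon. In channel 2, `NC(O)[N:1]=[C:2]=O.[CH2:3]=[CH2:5]>>NC(O)[N:1]1[C:2](=O)[CH2:3][CH2:5]1`, the bond C3-C2 forms and C5-N1 forms, while C5-C3 drops to a single bond. The product `NC(O)[N:1]1[CH2:5][CH2:3][C:2]1=O` is a four-membered ring holding N1, C2, C3 and C5. In both channels N1-C2 drops to a single bond, and in both the reacting atoms make a ring of four atoms at the saddle point.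

The forecaster reasoned that the hydrogen handed over in channel 1 would be a vinylic one, seated on the very carbon that makes the new carbon-carbon bond. It reasoned that this would force a cramped four-membered arrangement in which a robust bond to hydrogen has to be given up. For channel 2 the forecaster argued that the two perpendicular pi systems of the heterocumulene would let the ring close unevenly, and that no bond to hydrogen would have to be given up. The forecaster expected that channel 2 would have the lower barrier, and that the margin would be wide.

The geometries come next. For channel 1 the calculation gives 1.71 Å for C2-C5 and 1.50 Å for N1-H5 and 1.26 Å for C5-H5 at the transition state of channel 1. For channel 2 it gives 1.88 Å for C3-C2 and 2.24 Å for C5-N1 at the transition state of channel 2. How far these bonds have changed needs a definition: the bond orders are of Wiberg's kind, in the IAO basis, at B3LYP-D3(BJ)/def2-SVP on the data set's geometries. By that measure the three forming and breaking bonds have made 49% of their change in bond order on average at the transition state of channel 1, and the transition state of channel 1 is central. In the cycloaddition the two forming bonds have made 37% of their change in bond order on average at the transition state of channel 2, and the transition state of channel 2 is early.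

Within each saddle point the bonds can be set against one another. In the hydrogen-transfer channel C2-C5 is further along than N1-H5 at the transition state of channel 1, and at the transition state of channel 1, C5-H5 is less advanced than C2-C5. In the ring-forming channel C3-C2 is further along than C5-N1 at the transition state of channel 2. On evenness of bond change: the synchronicity at the transition state of channel 2, 0.64, is smaller than that at the transition state of channel 1, 0.82.

For the energies a convention is needed: the level is B3LYP-D3/TZVP in the gas phase and the energies are given in electronic energy, unless something else is named; a barrier is counted from the separate reactants, each as the data set optimised it on its own. The energies are the RGD1 data set's own, at B3LYP-D3/TZVP; the set assigned each saddle point to its reaction with a trained classifier and reports no path followed from any of them at a DFT level; bond orders and charges are ours, at B3LYP-D3(BJ)/def2-SVP on the data set's geometries. On the two product sides the calculation finds that the reaction energy in electronic energy at B3LYP-D3/TZVP in the gas phase (between the molecules of the two sides, each as the data set optimised it on its own) on channel 2, -12.3 kcal/mol, is higher than that on channel 1, -19.1 kcal/mol. On which barrier stands where: the blind forecast that channel 2 would have the lower barrier holds: the barrier in electronic energy at B3LYP-D3/TZVP in the gas phase (above the separate reactants, each as the data set optimised it on its own) on channel 2, 42.2 kcal/mol, is lower than that on channel 1, 61.1 kcal/mol. By the calculation the barrier in electronic energy at B3LYP-D3/TZVP in the gas phase (above the separate reactants, each as the data set optimised it on its own) of channel 2 lies 18.9 kcal/mol below that of channel 1, and channel 2 is favoured over channel 1, of the channels that the data set holds from this reactant. On the size of the gap: the blind forecast of 15.0 kcal/mol for the gap by which channel 2 would lie below the other, both barriers taken in electronic energy at B3LYP-D3/TZVP in the gas phase (above the separate reactants, each as the data set optimised it on its own), came out 3.9 kcal/mol too small.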